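Student: What happens when these two molecules meet, how high is the barrier, and what does the transition state look like?

Tutor: Let me begin with somebody who saw only the drawn structures. The forecaster thought at once of a four-centre exchange between a sigma bond and a pi bond. It reasoned that such an exchange would be awkward in geometry and poorly matched in its orbitals, so the barrier should lie above the range of ordinary cycloadditions. The forecaster argued further that an alkyne pi bond would be reluctant to join in. It thought the acyl-nitrogen bond would be reinforced by its amide-type character, and it expected this to push the barrier up again. On the bond lengths, the forecaster reasoned that the lone pair on nitrogen would be the better donor and that the alkyne would be the poorer one. From this it expected both new contacts to be of roughly the same length at the saddle point, with the nitrogen-carbon contact the slightly shorter one. On the position, the forecaster assumed that the acyl-nitrogen bond would have to be largely broken before the new carbon-carbon bond could form. It concluded that the transition state should be central.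

Now to the molecules themselves. To fix the names, partner A is `C=[N:4][C:5](=O)CO`, which bears N4 and C5, and partner B is `[CH:9]#[C:7]C`, which bears C7 and C9. In partner A, N4 is the nitrogen of the imine group and is joined to the carbonyl carbon C5, which also carries the hydroxymethyl group. In partner B, C7 bears the methyl group and C9 is the terminal carbon with its hydrogen. The whole change reads `C=[N:4][C:5](=O)CO.C[C:7]#[CH:9]>>C=[N:4]/[C:7](C)=[CH:9]\[C:5](=O)CO`. Reading it off the drawing, C5-C9 forms, C7-N4 forms, and C5-N4 breaks. The alkyne thus ends up inserted between nitrogen and the acyl carbon, and the product is `C=[N:4]/[C:7](C)=[CH:9]\[C:5](=O)CO`. At the saddle point the reacting atoms N4, C5, C9 and C7 form a ring of four atoms.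

Take the geometry of that ring next, starting with the carbon-carbon contact. The optimised saddle point has C5-C9 at 1.80 Å at the transition state. On this distance, the forecast of 2.15 Å for C5-C9 was 0.35 Å too long. The path then takes this bond on to C5-C9 at 1.47 Å at the product end of the path. The other new contact is the one from nitrogen to the methyl-bearing carbon, and the calculation finds C7-N4 at 1.99 Å at the transition state. The forecast of 1.95 Å for C7-N4 was 0.04 Å too short, which counts as a hit. The bond that has to go stands with C5-N4 at 1.50 Å, against C5-N4 at 1.39 Å at the reactant end of the path. The motion across the saddle point belongs to a single imaginary frequency of 518i cm-1.

Distances tell only part of how far each bond has come, and bond orders tell the rest. A word on terms: by bond order is meant the Wiberg bond order in the IAO basis, by charge the IAO charge, at B3LYP-D3(BJ)/def2-SVP. For the carbon-carbon bond, C5-C9 has covered 48% of the way to its product bond order at the transition state. For the nitrogen-carbon bond, C7-N4 has covered 33% of the way to its product bond order. For the acyl-nitrogen bond, C5-N4 has covered 21% of the way to its product bond order, and C5-C9 is further along than C5-N4 at the transition state. The forecaster's guess that the acyl-nitrogen bond would be largely broken before the carbon-carbon bond could form does not hold. Over the whole set, the three forming and breaking bonds have made 34% of their change in bond order on average at the transition state. Where the saddle point lies along the path is the next question: the blind forecast that the transition state would be central does not hold: the transition state is early.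

Electrons also shift between the two molecules on the way up. In the computed structure partner B has given up 0.20 e of charge at the transition state. The frontier orbitals give the two possible directions of such a shift, and the gap from the HOMO of partner A to the LUMO of partner B at B3LYP-D3(BJ)/def2-SVP, 8.7 eV, is larger than the gap from the HOMO of partner B to the LUMO of partner A at B3LYP-D3(BJ)/def2-SVP, 5.4 eV.

What remains is the height of the climb, and that needs a convention: what follows is electronic energy at ωB97M-V/def2-TZVP on geometries from B3LYP-D3(BJ)/def2-SVP in the gas phase wherever nothing else is named, with each barrier counted from the separated molecules. The saddle point comes out with a barrier of 38.1 kcal/mol in electronic energy above the separated molecules at ωB97M-V/def2-TZVP//B3LYP-D3(BJ)/def2-SVP in the gas phase. Set beside this number, the blind forecast of 45.0 kcal/mol for the barrier in electronic energy above the separated molecules at ωB97M-V/def2-TZVP//B3LYP-D3(BJ)/def2-SVP in the gas phase was 6.9 kcal/mol too high.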